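The question is how high the barrier is on each of the two ways of joining `O=[N+]([O-])/[CH:1]=[CH:8]/[CH:3]=[CH2:6]` to `N#C[C:4](C#N)=[CH2:2]`, and what sets the two transition states apart.

In the first structure the nitro group sits on C1, at one end of the four-carbon chain C1, C8, C3, C6, and C6 at the other end is a bare methylene. C8 and C3 carry one hydrogen each and no group. In the second structure both cyano groups sit on C4, and its neighbour C2 is a bare methylene. Each molecule offers one substituted reacting end and one unsubstituted reacting end, and that leaves two ways to close a six-membered ring.

On the meta path, drawn as `O=[N+]([O-])/[CH:1]=[CH:8]/[CH:3]=[CH2:6].N#C[C:4](C#N)=[CH2:2]>>N#C[C:4]1(C#N)[CH2:6][CH:3]=[CH:8][C@@H:1]([N+](=O)[O-])[CH2:2]1`, C6-C4 and C1-C2 form. This product keeps the methylene C2 between the nitro-bearing carbon and the dicyano carbon. On the ortho path, drawn as `O=[N+]([O-])/[CH:1]=[CH:8]/[CH:3]=[CH2:6].N#C[C:4](C#N)=[CH2:2]>>N#C[C:4]1(C#N)[C@@H:1]([N+](=O)[O-])[CH:8]=[CH:3][CH2:6][CH2:2]1`, C6-C2 and C1-C4 form. In this product the nitro-bearing carbon and the dicyano carbon are directly bonded. On both paths C3-C8 rises to a double bond, and C6-C3, C8-C1 and C4-C2 each drop to a single bond. The reacting atoms form a ring of six atoms at the transition state of each path.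

The forecaster reasoned that the regiochemistry should be judged by the first bond to form and by what that bond would leave on the remaining atoms. It reasoned that joining C6 to C2 would leave C4 with its two cyano groups at one end and a three-carbon stretch ending at the nitro-bearing C1 at the other. The forecaster argued that both ends would then be stabilised. It expected that either meta contact would leave one end with no stabilising group. The forecaster thought that the orbital coefficients would favour joining the two methylene ends. The forecaster expected that the ortho path would have the lower barrier and guessed a size for the gap.

The level is ωB97M-V/def2-TZVP//B3LYP-D3(BJ)/def2-SVP in the gas phase, the energies are given in electronic energy and a barrier is counted from the separated molecules, unless something else is named. As for the ordering of the two paths, the blind forecast that the ortho path would have the lower barrier does not hold: the barrier in electronic energy above the separated molecules at ωB97M-V/def2-TZVP//B3LYP-D3(BJ)/def2-SVP in the gas phase on the meta path, 16.9 kcal/mol, is lower than that on the ortho path, 19.2 kcal/mol. The blind forecast of 2.5 kcal/mol for the gap by which the ortho path would lie below the other, both barriers taken in electronic energy above the separated molecules at ωB97M-V/def2-TZVP//B3LYP-D3(BJ)/def2-SVP in the gas phase, came out 4.8 kcal/mol too large. The barrier in electronic energy above the separated molecules at ωB97M-V/def2-TZVP//B3LYP-D3(BJ)/def2-SVP in the gas phase of the meta path lies 2.3 kcal/mol below that of the ortho path, and the meta path is favoured over the ortho path, of the paths computed.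

What separates the two transition states is the next question. Charges are IAO charges and bond orders are Wiberg bond orders in the IAO basis, at B3LYP-D3(BJ)/def2-SVP. The transition state is early in both paths, and the two paths are about the same in the mean share of their change in bond order that the two forming bonds have made and the charge on C1, all at the transition state. Each path forms one bond to C2 and one bond to C4. At the meta transition state, C1-C2 is further along than C6-C4, whereas at the ortho transition state, C6-C2 is further along than C1-C4. The pairing of the two forming bonds is described by the synchronicity, where the synchronicity at the meta transition state, 0.65, is larger than that at the ortho transition state, 0.53.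

Charges come next. At the methylene end of the chain, the charge on C6 at the ortho transition state, -0.23 e, is more negative than that at the meta transition state, -0.20 e. On the cyano-bearing molecule there is -0.22 e on C2 at the ortho transition state beside -0.08 e on C4. The same two atoms show -0.22 e on C2 at the meta transition state beside -0.10 e on C4.

For the two products, the reaction energy in electronic energy between the separate, relaxed molecules of the two sides at ωB97M-V/def2-TZVP//B3LYP-D3(BJ)/def2-SVP in the gas phase on the ortho path, -41.5 kcal/mol, is higher than that on the meta path, -44.8 kcal/mol. For a second look at the barriers, the barrier in electronic energy above the separated molecules at B3LYP-D3(BJ)/def2-SVP in the gas phase on the ortho path, 11.5 kcal/mol, and that on the meta path, 10.5 kcal/mol, are about the same.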